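`C[C@H:2]1[CH:8]=[C:6](c2ccc([N+](=O)[O-])cc2)[CH2:4][C:9]1=[O:3]`

What becomes of each atom of this ring when the ketone gives up its carbonyl carbon?

Look at the neighbours of the ketone carbon C9, which carries O3 by a double bond: on one side stands C2, a stereocentre bearing a methyl group and one hydrogen, and on the other stands C4, a methylene carbon: `C[C@H:2]1[CH:8]=[C:6](c2ccc([N+](=O)[O-])cc2)[CH2:4][C:9]1=[O:3]>>C/[CH:2]=[CH:8]/[C:6](c1ccc([N+](=O)[O-])cc1)=[CH2:4].[C-:9]#[O+:3]`.

The step drawn here, read from left to right, is a cheletropic loss of carbon monoxide from a cyclic ketone to a diene.

Follow the ring round once. It has five members, C2, C8, C6, C4 and C9, and its one carbon-carbon double bond joins C8, which bears a hydrogen, to C6, which bears a phenyl ring with a nitro group in the para position. Two bonds break, C2-C9 and C4-C9, and these are the two ring bonds at the ketone carbon. C9 leaves with O3 as `[C-:9]#[O+:3]`, where the drawn double bond between them has become a triple bond, with a formal negative charge on C9 and a formal positive charge on O3. The four carbons left behind form the open chain of the diene `[CH2:4]=[C:6](/[CH:8]=[CH:2]/C)c1ccc([N+](=O)[O-])cc1`. C2-C8 rises to a double bond, C6-C4 rises to a double bond, and C8-C6 drops to a single bond. C2 is a stereocentre no longer: the new double bond at C2 is drawn with the methyl group and C6 on opposite sides. C4 becomes the methylene end of the chain.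

As its zero a barrier has the reactant at its lowest located minimum; the barriers told here are electronic energies, all at B3LYP-D3(BJ)/def2-SVP; a solvent model enters by single points alone, on the geometries optimised in the gas phase. For this step a barrier of 52.4 kcal/mol in the gas phase stands beside one of 53.7 kcal/mol in a conductor-like polarizable continuum model of toluene, a shift of +1.3 kcal/mol with the change of medium. Taking the 453 counted steps of the class together, eight of ten shifts lie from +0.6 kcal/mol to +1.4 kcal/mol, around a median of +1.1 kcal/mol; this step belongs to those counted and lies within that span. If a further step of this class is in question, add 1.1 kcal/mol to its barrier in the gas phase to estimate the one in the conductor-like model of toluene, plus or minus 0.5 kcal/mol (so far does the span reach from its median); such a margin leaves the continuum model's own error aside. With this step's own numbers the rule reads 52.4 kcal/mol plus 1.1 kcal/mol, or 53.5 kcal/mol, while the conductor-like model of toluene gives 53.7 kcal/mol, so that 0.2 kcal/mol lies between the two, inside the margin; the barrier in the gas phase, left as it is, lies 1.3 kcal/mol from the value computed in the conductor-like model of toluene.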